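`Fc1cc(F)cc([CH2:8][OH:5])c1.CC/[CH:1]=[N:7]/C`

On one side C8 carries the hydroxyl oxygen O5, the hydrogen H8 and an aryl ring with two fluorine atoms, and O5 carries the hydrogen H5. On the other side C1 carries an ethyl group and stands double-bonded to N7, which carries a methyl group. As drawn, the step is `Fc1cc(F)cc([CH2:8][OH:5])c1.CC/[CH:1]=[N:7]/C>>Fc1cc(F)cc([CH:8]=[O:5])c1.CC[CH2:1][NH:7]C`. As drawn, from left to right, this step is an uncatalysed transfer of two hydrogens from an alcohol to an imine.

Read the two sides against each other. H8 moves from C8 to C1, and H5 moves from O5 to N7. So H8-C1 and H5-N7 form, while H8-C8 and O5-H5 break. C8-O5 rises to a double bond and C1-N7 drops to a single bond. No metal and no base stands in the drawing.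

What should that mean for the path? The forecaster reasoned that with no metal or base both hydrogens would have to move at once. It expected one stage with a single transition state and no hidden intermediate. The forecaster thought that moving both at once would cost energy. It reasoned that the shift of H8 between the two carbons would be the heavier motion and would define the barrier. The move of H5 from oxygen to nitrogen should be easy, and it should run ahead of the shift of H8. That motion should also make C1 more electrophilic, so that H8 could follow. The forecaster judged that trading one double bond for another would leave the reaction roughly thermoneutral. The transition state should then sit near the middle of the path. It also guessed a value for the barrier above the complex of the two partners.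

Now the path. For all that comes, the level is B3LYP-D3(BJ)/def2-SVP in the gas phase, the energies are given in electronic energy and a barrier is counted from the complex of the two partners, unless something else is named. The bond orders are of Wiberg's kind, in the IAO basis.

Keep an eye on H8 and H5. 26% into the stretch of the path in which the bonds change, the electronic energy at B3LYP-D3(BJ)/def2-SVP in the gas phase stands at 23.2 kcal/mol above the complex of the two partners; H8-C1 is 1.73 Å long (bond order 0.11), H5-N7 is 1.41 Å long (0.28), H8-C8 is 1.14 Å long (0.81), O5-H5 is 1.06 Å long (0.61).

Where does the transition state lie? The transition state lies at 45% of the stretch of the path in which the bonds change. On its position, the blind forecast that the transition state would be central holds: judged by how far the bond changes have come at the transition state, 50% on average (under 40% early, over 60% late), the transition state is central; the per cent of the stretch says where it lies on the way, which is another measure.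

How high is the transition state? The calculation arrives at a barrier that comes to 36.8 kcal/mol above the complex of the two partners, in electronic energy at ωB97M-V/def2-TZVP//B3LYP-D3(BJ)/def2-SVP in the gas phase. Beside it stands a barrier that comes to 31.2 kcal/mol above the complex of the two partners, in electronic energy at B3LYP-D3(BJ)/def2-SVP in the gas phase. Turning to the height, the blind forecast of 33.0 kcal/mol for the barrier in electronic energy above the complex of the two partners at B3LYP-D3(BJ)/def2-SVP in the gas phase lies 1.8 kcal/mol over the calculated value and counts as a hit.

Do the bonds change together or one after the other? Along the path O5-H5 changes before H8-C8. For these two bonds, O5-H5 is half changed at 37% of the stretch of the path in which the bonds change, and H8-C8 is half changed at 53% of that stretch. For H8 between its two carbons, the blind forecast that H8-C8 would change before H8-C1 along the path stays open: the calculation does not settle it. The forecast that the path would run in one stage holds: the path runs in one stage.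

On the far side of the transition state, the atoms to look at are H8 and H5 again. 75% into the stretch of the path in which the bonds change, the electronic energy at B3LYP-D3(BJ)/def2-SVP in the gas phase stands at 16.7 kcal/mol above the complex of the two partners; H8-C1 is 1.15 Å long (bond order 0.78), H5-N7 is 1.02 Å long (0.81), H8-C8 is 1.71 Å long (0.13), O5-H5 is 1.66 Å long (0.09). From the point at 75% of that stretch the energy has 14.8 kcal/mol yet to fall to the minimum at the product end of the path. The calculation gives a reaction energy that comes to 1.9 kcal/mol between the minima at the two ends of the path, in electronic energy at B3LYP-D3(BJ)/def2-SVP in the gas phase.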